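Which bonds have to be made and broken in `CC(=O)O[C:7]1=[CH:6][CH2:1]N(C)[CH2:4]1>>CC(=O)O[c:7]1[cH:6][cH:1]n(C)[cH:4]1.[H][H]`, and what is each molecule on the two sides?

H1-H4 has to be made, and H1-C1 and C4-H4 have to be broken. The step drawn here, read from left to right, is a loss of dihydrogen from a five-membered ring (a 1,4-elimination across the ring).

The reactant, `CC(=O)O[C:7]1=[CH:6][CH2:1]N(C)[CH2:4]1`, is a five-membered ring of four carbons and one nitrogen, with a methyl group on the nitrogen. An acetate ester is bound through oxygen to C7, and the ring's one drawn double bond runs from C7 to C6. That makes the reactant an enol acetate of a dihydropyrrole. One product, `CC(=O)O[c:7]1[cH:6][cH:1]n(C)[cH:4]1`, is a pyrrole carrying the same methyl group on nitrogen and the same acetate ester on C7. The other product, `[H][H]`, is dihydrogen, a molecule of two atoms. In the reactant C1 and C4 each carry two hydrogens. In the pyrrole each of them carries one, and the two that are gone are the pair joined in dihydrogen. In the pyrrole ring, drawn with alternating bonds, C1-C6 rises to a double bond, C7-C4 rises to a double bond, and C6-C7 drops to a single bond.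

The geometries, the harmonic frequencies and the energies all come from one level, B3LYP-D3(BJ)/def2-SVP in the gas phase; in this class one molecule becomes two; both reaction energies are taken between the separate, relaxed molecules of the two sides, the reactant side's energy being taken off the product side's. This step's reaction energy is 5.9 kcal/mol in electronic energy and -1.7 kcal/mol with zero-point energy: a correction of -7.6 kcal/mol. Zero-point energy is what vibrations hold even at absolute zero; one molecule ends as two, so some vibrations have turned into free motion, and the product side holds less zero-point energy. Leaving the class aside and counting all 8,144 computed steps in which one molecule becomes two, none larger than 24 non-hydrogen atoms, the correction has a median of -3.8 kcal/mol, and four in five lie between -5.0 kcal/mol and -2.4 kcal/mol; a step of an unknown class can go by this: take 3.8 kcal/mol off its electronic reaction energy, give or take 1.4 kcal/mol. Counting this class alone, 210 steps give a median correction of -7.7 kcal/mol, four in five between -8.9 kcal/mol and -7.6 kcal/mol; this step lies at the upper end of that range. On a further step of the class the estimate of the reaction energy with zero-point energy is its electronic reaction energy less 7.7 kcal/mol, give or take 1.2 kcal/mol, that range's farthest reach from its median; both margins are on the correction between the two kinds of energy, neither on the level's own error. This step by the coarser rule: 2.1 kcal/mol, against -1.7 kcal/mol from the calculation, a gap of 3.8 kcal/mol, outside that rule's margin of 1.4 kcal/mol. Worked with the class's median, 5.9 kcal/mol less 7.7 kcal/mol comes to -1.8 kcal/mol, 0.1 kcal/mol from the computed -1.7 kcal/mol, inside the class's margin of 1.2 kcal/mol; on this step the class's rule is the closer of the two.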